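What happens in the step `[H]/N=[C:6](/N)[NH:2][N:9]=[C:7](C)C>>[H]/N=[C:6](/N)[N+:9](=[C:7](C)C)[NH-:2]`, and what barrier does it carry? The bond to make is C6-N9 and the bond to break is N2-C6. The steps of its class are taken from two public data sets and computed anew: those in which the same pattern of bonds between the same elements forms, breaks and changes in order.

The reactant, `[H]/N=[C:6](/N)[NH:2][N:9]=[C:7](C)C`, is an open-chain acetone hydrazone with a guanidine unit on its N2. Four labelled atoms make up the reacting part of the chain: C6, N2, N9 and C7. C6 is the central carbon of the guanidine unit. It has a double bond to an imine nitrogen that bears one hydrogen, a single bond to an amino group, and a single bond to N2. N2 bears one hydrogen and is joined to N9 by a nitrogen-nitrogen single bond. N9 has a double bond to C7, and C7 bears two methyl groups. The reactant has no formal charges and no ring.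

N2 and N9 are neighbours, and the nitrogen-nitrogen bond between them is drawn on both sides of the reaction. C6 is attached to N2 on the reactant side and to N9 on the product side, and it brings its imine nitrogen and its amino group with it. C7-N9 is drawn as a double bond on both sides.

The product, `[H]/N=[C:6](/N)[N+:9]([NH-:2])=[C:7](C)C`, has C6-N9 as its new bond. N9 now bears C6, C7 and N2, with a formal positive charge. N2 now bears N9 and one hydrogen, with a formal negative charge. The two formal charges cancel, and no ring is drawn here either.

Both barriers are electronic energies in the gas phase, counted from the minimum at the reactant end of the path, on geometries from B3LYP-D3(BJ)/def2-SVP. This step's barrier reads 65.3 kcal/mol at B3LYP/def2-SVP and 65.7 kcal/mol at B3LYP-D3(BJ)/def2-SVP, a move by +0.4 kcal/mol. Over 59 steps of the class, computed alike, that change has a median of +0.3 kcal/mol; its middle eight tenths run from -0.6 kcal/mol to +0.7 kcal/mol: this step lies inside that span. Between B3LYP/def2-SVP and B3LYP-D3(BJ)/def2-SVP the class's median move is small, +0.3 kcal/mol: on a next step of this class computed alike it is the allowance that counts: 0.9 kcal/mol around the barrier at B3LYP/def2-SVP with the median added, as in eight of ten or more of these steps. This step's own sum, 65.6 kcal/mol, misses its barrier at B3LYP-D3(BJ)/def2-SVP by 0.1 kcal/mol: within the allowance; without the median added the miss is 0.4 kcal/mol; this step is one of the 59 steps counted.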